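`FC(F)(F)c1ccc([N:2]=[N+:6]=[N-:4])cc1.C/[CH:8]=[CH:7]/C`

Question: what does exchanging the group on N2 of an azide do to its ring closure with the alkene, and what differs at the transition states of the members?

Read the structures as drawn. The alkene `C/[CH:8]=[CH:7]/C` is the partner in both members, and each of its reacting carbons, C8 and C7, carries a methyl group. In `FC(F)(F)c1ccc([N:2]=[N+:6]=[N-:4])cc1` the 4-(trifluoromethyl)phenyl group is bonded to N2; in `C[Si](C)(C)[N:2]=[N+:6]=[N-:4]` a trimethylsilyl group takes that place. The varied group therefore sits directly on an atom that receives a new bond. N2-C8 forms and N4-C7 forms, and the reacting atoms make a ring of five atoms at the transition state. N6 lies between N2 and N4.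

From the structures, the forecaster reasoned that the alkene's filled pi orbital would donate into an empty orbital of the azide. It expected the aryl ring and its trifluoromethyl group to pull that empty orbital down. The silyl group was thought to push density onto N2, which should leave that azide poorly paired with this alkene. The forecaster also thought the aryl azide would pay something in conjugation on bending. It judged that the size of the silyl group near N2 would give that member no help. The aryl member should then have the barrier that lies below.

For the energies, what follows is electronic energy at ωB97M-V/def2-TZVP on geometries from B3LYP-D3(BJ)/def2-SVP in the gas phase wherever nothing else is named, with each barrier counted from the separated molecules. On the order of the two members, the blind forecast that the 4-(trifluoromethyl)phenyl member would have the lower barrier holds: the barrier in electronic energy above the separated molecules at ωB97M-V/def2-TZVP//B3LYP-D3(BJ)/def2-SVP in the gas phase for the trimethylsilyl member, 23.7 kcal/mol, is higher than that for the 4-(trifluoromethyl)phenyl member, 19.3 kcal/mol. In the calculation the barrier in electronic energy above the separated molecules at ωB97M-V/def2-TZVP//B3LYP-D3(BJ)/def2-SVP in the gas phase of the trimethylsilyl member lies 4.4 kcal/mol above that of the 4-(trifluoromethyl)phenyl member. As to the size of that gap, the blind forecast of 2.5 kcal/mol for the gap by which the 4-(trifluoromethyl)phenyl member would lie below the other, both barriers taken in electronic energy above the separated molecules at ωB97M-V/def2-TZVP//B3LYP-D3(BJ)/def2-SVP in the gas phase, came out 1.9 kcal/mol too small, which counts as a hit.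

Now the transition states. The bond at the substituted nitrogen is N2-C8, and N2-C8 at the transition state of the 4-(trifluoromethyl)phenyl member, 2.22 Å, is longer than that bond at the transition state of the trimethylsilyl member, 2.14 Å. Within the aryl member, N2-C8 at the transition state of the 4-(trifluoromethyl)phenyl member, 2.22 Å, is longer than N4-C7, 2.11 Å. Within the silyl member, N2-C8 at the transition state of the trimethylsilyl member, 2.14 Å, and N4-C7, 2.11 Å, are about the same. For the charges, the bond orders are of Wiberg's kind, in the IAO basis and the charges are IAO charges, at B3LYP-D3(BJ)/def2-SVP. At the substituted atom, the charge on N2 at the transition state of the 4-(trifluoromethyl)phenyl member, -0.20 e, is more positive than that at the transition state of the trimethylsilyl member, -0.46 e. At the other azide terminus, the charge on N4 at the transition state of the trimethylsilyl member, -0.20 e, is more negative than that at the transition state of the 4-(trifluoromethyl)phenyl member, -0.15 e. Elsewhere, the two members are about the same in the N4-C7 distance, the charge on C8 and the charge on C7, all at the transition state, and the transition state is early in both members. At the end of the step, the reaction energy in electronic energy between the separate, relaxed molecules of the two sides at ωB97M-V/def2-TZVP//B3LYP-D3(BJ)/def2-SVP in the gas phase for the trimethylsilyl member, -25.4 kcal/mol, is higher than that for the 4-(trifluoromethyl)phenyl member, -32.9 kcal/mol.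

Which N2-C8 distance goes with which barrier?

In this pair the lower barrier in electronic energy above the separated molecules at ωB97M-V/def2-TZVP//B3LYP-D3(BJ)/def2-SVP in the gas phase goes with the longer N2-C8 distance at the transition state.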